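One group changes and nothing else. In `C[C:5]#[C:2]C1OCCO1` the carbon C2 of the triple bond carries a 1,3-dioxolan-2-yl group; in `COC(=O)C[C:2]#[C:5]C` it carries a (methoxycarbonyl)methyl group. The partner `C[CH:9]=[N+:7]=[N-:4]` serves both reactions. The one reaction is drawn as `C[CH:9]=[N+:7]=[N-:4].C[C:5]#[C:2]C1OCCO1>>C[C@@H:9]1[N:7]=[N:4][C:5](C)=[C:2]1C1OCCO1`, and the other as `C[CH:9]=[N+:7]=[N-:4].COC(=O)C[C:2]#[C:5]C>>COC(=O)C[C:2]1=[C:5](C)[N:4]=[N:7][C@H:9]1C`. Two bonds form, C9-C2 and N4-C5, and a ring of five atoms closes. C2 is an end of the new bond C9-C2, so the change stands directly on a reacting atom.

Before anyone speaks of an effect, what has to be known? Does the barrier respond to a swap on C2 at all, and by how much? And what does each transition state look like at the reacting atoms?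

One convention holds throughout: the setting, unless another is named: electronic energy, ωB97M-V/def2-TZVP//B3LYP-D3(BJ)/def2-SVP, the gas phase, with a barrier measured from the complex of the two partners. In the calculation, from the (methoxycarbonyl)methyl member to the 1,3-dioxolan-2-yl member the barrier in electronic energy above the complex of the two partners at ωB97M-V/def2-TZVP//B3LYP-D3(BJ)/def2-SVP in the gas phase goes down by 2.5 kcal/mol, from 20.5 kcal/mol to 18.0 kcal/mol.

A barrier alone names no cause, so the transition states need a look of their own. By bond order is meant the Wiberg bond order in the IAO basis, by charge the IAO charge, at B3LYP-D3(BJ)/def2-SVP. The change stands on C2. What charge does C2 carry in each member at the transition state? The charge on C2 at the transition state of the (methoxycarbonyl)methyl member, -0.11 e, is more positive than that at the transition state of the 1,3-dioxolan-2-yl member, -0.15 e.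

A careful reader then asks about everything else at the reacting atoms. How far have C9-C2 and N4-C5 come, how evenly, and what sits on C9, N4 and C5? The two members are about the same in the mean share of their change in bond order that the two forming bonds have made, the charge on C9, the charge on N4, the charge on C5 and the synchronicity, all at the transition state. Where on the path do these saddle points stand? The transition state is early in both members.

A barrier says nothing about where the step ends, and that needs checking too. What energy separates the two ends of the path? The reaction energy in electronic energy between the minima at the two ends of the path at ωB97M-V/def2-TZVP//B3LYP-D3(BJ)/def2-SVP in the gas phase for the (methoxycarbonyl)methyl member, -55.4 kcal/mol, and that for the 1,3-dioxolan-2-yl member, -55.8 kcal/mol, are about the same.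

One doubt remains: what do the barriers look like with the method that produced the geometries? The calculation also holds an 18.6 kcal/mol barrier in electronic energy above the complex of the two partners at B3LYP-D3(BJ)/def2-SVP in the gas phase for the (methoxycarbonyl)methyl member. Beside it stands a 17.3 kcal/mol barrier in electronic energy above the complex of the two partners at B3LYP-D3(BJ)/def2-SVP in the gas phase for the 1,3-dioxolan-2-yl member.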